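How high is the barrier on each of the four paths by which `CCc1ccco1` can add to `O=CCc1ccco1`, and what goes with that barrier?

In `CC[c:4]1o[cH:8][cH:7][cH:2]1` the ethyl group sits on C4, one of the two ring carbons bonded to the ring oxygen; the other such carbon, C8, carries hydrogen. C2 stands next to C4, and C7 stands next to C8. In `c1coc(C[CH:5]=[O:6])c1` the carbonyl carbon C5 carries a hydrogen and a methylene group, and that methylene group leads on to a second furan ring. O6 is the carbonyl oxygen.

C4 and C8 must each take one end of the carbonyl group, and this can happen in two ways. In the meta pairing, drawn for one of its paths as `CC[c:4]1o[cH:8][cH:7][cH:2]1.c1coc(C[CH:5]=[O:6])c1>>CC[C@:4]12O[C@H:8]([CH:7]=[CH:2]1)[C@@H:5](Cc1ccco1)[O:6]2`, C8-C5 and C4-O6 form. In the ortho pairing, drawn for one of its paths as `CC[c:4]1o[cH:8][cH:7][cH:2]1.c1coc(C[CH:5]=[O:6])c1>>CC[C@@:4]12O[C@@H:8]([CH:7]=[CH:2]1)[O:6][C@H:5]2Cc1ccco1`, C4-C5 and C8-O6 form. Either way two bonds form, and the reacting atoms make a ring of six atoms at the transition state. C5-O6 drops to a single bond, C8-C7 and C2-C4 drop to single bonds, and C7-C2 rises to a double bond. Each pairing comes in an endo and an exo form, which gives the four paths: exo meta, endo meta, endo ortho and exo ortho.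

The forecaster reasoned that the ethyl group on C4 would push electron density to C8, and that C8 would be the more nucleophilic end of the furan. It expected that the electrophilic carbon C5 would bond there, giving the meta pairing. The forecaster argued that the meta pairing would also keep the new carbon-carbon bond away from the substituted carbon. The ortho pairing should force C5 and its side chain onto C4 and should bond the oxygen at the unsubstituted end. Both ortho barriers should therefore lie well above the meta ones. The forecaster reasoned that the saturated arm on C5 would bring no electronic gain in the endo arrangement. Exo should thus come a little below endo in each pairing, and that gap should be smaller than the gap between the pairings.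

Now the energies. Here the level is ωB97M-V/def2-TZVP//B3LYP-D3(BJ)/def2-SVP in the gas phase, energies are told in electronic energy and a barrier is measured from the separated molecules, save where something else is named. The blind forecast that the barriers would rise in the order the exo meta path, the endo meta path, the exo ortho path and the endo ortho path does not hold: in rising order of the barrier in electronic energy above the separated molecules at ωB97M-V/def2-TZVP//B3LYP-D3(BJ)/def2-SVP in the gas phase: the endo meta path, 18.8 kcal/mol, and the exo meta path, 19.7 kcal/mol, about the same; the endo ortho path, 20.8 kcal/mol; the exo ortho path, 23.9 kcal/mol.

In the calculation, the barrier in electronic energy above the separated molecules at ωB97M-V/def2-TZVP//B3LYP-D3(BJ)/def2-SVP in the gas phase of the exo meta path and that of the endo meta path lie 0.9 kcal/mol apart, which counts as about the same. The endo meta path and the exo meta path lie too close to name a winner. Within the endo arrangement, the barrier in electronic energy above the separated molecules at ωB97M-V/def2-TZVP//B3LYP-D3(BJ)/def2-SVP in the gas phase of the endo ortho path lies 2.0 kcal/mol above that of the endo meta path. The calculation gives a range of 5.1 kcal/mol between the lowest and the highest value of the barrier in electronic energy above the separated molecules at ωB97M-V/def2-TZVP//B3LYP-D3(BJ)/def2-SVP in the gas phase in the series.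

Now the transition states: by bond order is meant the Wiberg bond order in the IAO basis, by charge the IAO charge, at B3LYP-D3(BJ)/def2-SVP. The transition state is central in all four paths. Start with the meta pairing. C8-C5 has covered 67% of the way to its product bond order at the transition state of the exo meta path, and C4-O6 has covered 37% of the way to its product bond order. C8-C5 has covered 64% of the way to its product bond order at the transition state of the endo meta path, and C4-O6 has covered 38% of the way to its product bond order. C8-C5 is further along than C4-O6 at the transition state of the exo meta path, and at the transition state of the endo meta path, C8-C5 is further along than C4-O6.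

The ortho pairing has its own pair of bonds. C4-C5 has covered 62% of the way to its product bond order at the transition state of the endo ortho path, and C8-O6 has covered 42% of the way to its product bond order. C4-C5 has covered 64% of the way to its product bond order at the transition state of the exo ortho path, and C8-O6 has covered 41% of the way to its product bond order. C4-C5 is further along than C8-O6 at the transition state of the endo ortho path, and C4-C5 is further along than C8-O6 at the transition state of the exo ortho path.

Charges on the reacting atoms set the two endo paths side by side. There is 0.33 e on C4 at the transition state of the endo meta path, beside 0.03 e on C8 and -0.51 e on O6. The ortho counterpart has 0.19 e on C8 at the transition state of the endo ortho path, beside 0.17 e on C4 and -0.49 e on O6.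

Now the reaction energies. In rising order of the reaction energy in electronic energy between the separate, relaxed molecules of the two sides at ωB97M-V/def2-TZVP//B3LYP-D3(BJ)/def2-SVP in the gas phase: the exo meta path, -3.7 kcal/mol, and the endo meta path, -3.2 kcal/mol, about the same; the endo ortho path, -1.8 kcal/mol; the exo ortho path, 0.1 kcal/mol. Does the reaction energy go along with the barrier here?

Among the four paths, in every pair that differs in both, the lower barrier in electronic energy above the separated molecules at ωB97M-V/def2-TZVP//B3LYP-D3(BJ)/def2-SVP in the gas phase goes with the lower reaction energy between the separate, relaxed molecules of the two sides.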